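On the alcohol side of `Fc1ccccc1[CH2:6][OH:9].C/[CH:5]=[N:7]/C>>Fc1ccccc1[CH:6]=[O:9].C[CH2:5][NH:7]C`, the benzylic carbon C6 carries H6 and the hydroxyl group made up of O9 and H9, and the ring carbon next to the one bearing C6 carries fluorine. On the imine side, C5 bears a methyl group and one hydrogen and is double-bonded to N7, which carries the second methyl group. As drawn, H6-C6 and O9-H9 break, and H6-C5 and H9-N7 form. C6-O9 rises to a double bond and C5-N7 drops to a single bond.

As drawn, from left to right, this step is an uncatalysed transfer of two hydrogens from an alcohol to an imine.

From the structures alone, the forecaster reasoned that both hydrogens would travel through one cyclic arrangement, so the path should pass a single transition state and run in one stage. The forecaster thought that passing the proton from oxygen to the exposed nitrogen lone pair should cost little. The forecaster judged the hydride move from C6 to C5 to be the hard part, because a strong carbon-hydrogen bond would have to break. It pictured H9 sliding toward N7, which would prepare C5 to accept the hydride. The forecaster therefore expected H9-N7 to change before H6-C6. The forecaster also expected the hydride to stand roughly midway between the two carbons at the summit, and that would make the transition state central. The forecaster judged the size of the barrier from the absence of any metal or acid catalyst.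

Unless something else is named, an energy here is an electronic energy at B3LYP-D3(BJ)/def2-SVP in the gas phase, and a barrier is counted from the complex of the two partners. By bond order is meant the Wiberg bond order in the IAO basis.

The bonds to watch are those of H9 and H6. In the calculation, 25% into the stretch of the path in which the bonds change, the electronic energy at B3LYP-D3(BJ)/def2-SVP in the gas phase stands at 23.7 kcal/mol above the complex of the two partners; H6-C5 is 1.71 Å long (bond order 0.12), H9-N7 is 1.40 Å long (0.29), H6-C6 is 1.14 Å long (0.80), O9-H9 is 1.07 Å long (0.60).

Where does the transition state lie? The transition state comes at 41% of the stretch of the path in which the bonds change. The blind forecast that the transition state would be central holds: the four forming and breaking bonds have made 49% of their change in bond order at the transition state, on average: by that measure (under 40% early, over 60% late) it is central; where it lies on the way, in per cent of the stretch, is another measure.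

Do the bonds at H9 and H6 change together or one after the other? The blind forecast that H9-N7 would change before H6-C6 along the path has the numbers leaning in its favour: they put H9-N7 ahead, though not by enough on every measure for a firm call. Concerning the transition state alone, at the transition state, H6-C6 is less advanced than H9-N7.

How high is the summit? The calculation gives a 37.0 kcal/mol barrier in electronic energy above the complex of the two partners at ωB97M-V/def2-TZVP//B3LYP-D3(BJ)/def2-SVP in the gas phase. Beside it stands a 31.3 kcal/mol barrier in electronic energy above the complex of the two partners at B3LYP-D3(BJ)/def2-SVP in the gas phase. The blind forecast of 34.0 kcal/mol for the barrier in electronic energy above the complex of the two partners at B3LYP-D3(BJ)/def2-SVP in the gas phase was 2.7 kcal/mol too high.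

As for the profile as a whole, the blind forecast that the path would run in one stage holds: the path runs in one stage.

For H6 between C5 and C6, and for H9 between O9 and N7, 51% into the stretch of the path in which the bonds change, the electronic energy at B3LYP-D3(BJ)/def2-SVP in the gas phase stands at 29.0 kcal/mol above the complex of the two partners; H6-C5 is 1.40 Å long (bond order 0.48), H9-N7 is 1.07 Å long (0.72), H6-C6 is 1.39 Å long (0.42), O9-H9 is 1.52 Å long (0.17).

At 51% of that stretch the path is not yet at its end: the energy there lies 28.1 kcal/mol above the minimum at the product end of the path. The step has a reaction energy of 0.9 kcal/mol in electronic energy between the minima at the two ends of the path at B3LYP-D3(BJ)/def2-SVP in the gas phase.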